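A: Start with the groups on the ring in this reaction: `N#CC[C:7]1=[CH:6][C@H:8]([SiH3:4])[CH:5]=[CH:1]1>>N#CC[C:7]1=[CH:1][C@@H:5]([SiH3:4])[CH:8]=[CH:6]1`. C8 is the one saturated ring carbon, and it carries a hydrogen and the silyl group, attached through Si4.
B: And what sits next to it?
A: C5 and C6, each with one hydrogen. C5 is double-bonded to C1, and C6 is double-bonded to C7. C1 has a hydrogen as its only substituent, and C7 carries the cyanomethyl group.
B: So a ring of five carbons with two double bonds, linked by the single bond C1-C7, and one saturated carbon closing the ring. Where does the silyl group stand on the product side?
A: On C5, the ring neighbour of C8. C8 now carries a hydrogen alone and has become an alkene carbon, and the cyanomethyl group stays on C7.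
B: Which bonds must change for that?
A: Si4-C5 forms and Si4-C8 breaks. In the ring, C8-C6 rises to a double bond and C1-C7 rises to a double bond, while C5-C1 drops to a single bond and C7-C6 drops to a single bond.
B: Does any ring bond open?
A: None does: C5 and C8 stay bonded to each other, and all five ring carbons keep their neighbours.
B: What is the product, then, with the labels taken away?
A: The same connectivity as the reactant, with the opposite configuration at the silyl-bearing carbon, so the two sides are mirror images.
B: How high is the pass between the two mirror images?
A: Energies are electronic, at B3LYP-D3(BJ)/def2-SVP; the barrier is counted from the minimum at the reactant end of the path; each number in a solvent rests on single points at the gas-phase geometries and is set against the gas phase; 0.5 kcal/mol or less counts as about the same.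
B: For this silyl shift the calculation finds a barrier of 14.0 kcal/mol in the gas phase.
A: For acetonitrile, the conductor-like model lowers the barrier by 0.3 kcal/mol; SMD lowers it by 0.2 kcal/mol: both count as about the same as in the gas phase.
B: For toluene, the conductor-like model lowers the barrier by 0.1 kcal/mol; SMD leaves it unchanged to the tenth of a kcal/mol: both count as about the same as in the gas phase.
A: Between the two solvents in the conductor-like model the barrier differs by 0.2 kcal/mol, which counts as about the same.
B: The charges are IAO charges.
A: The labelled atoms are the five ring carbons C1, C5, C6, C7 and C8 and the silicon Si4, and the bonds that change at them are Si4-C5, Si4-C8, C8-C6, C1-C7, C5-C1 and C7-C6.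
B: At the transition state the labelled atoms bear about as much charge, signs aside, as at the reactant end of the path.
A: Of every 100 steps computed alike whose labelled atoms bear about as much charge, signs aside, at the transition state, acetonitrile in the conductor-like model lowers the barrier in 48, leaves it about the same in 35 and raises it in 17: this step is one of the 35 with about the same barrier; in SMD acetonitrile leaves this step's barrier about the same.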